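`CC(C)(C)[C@H:9]1[CH2:2][CH2:6][C:7]1=O`

C6-C2 and C9-C7 are the two bonds to break in `CC(C)(C)[C@H:9]1[CH2:2][CH2:6][C:7]1=O>>CC(C)(C)[CH:9]=[CH2:2].O=[C:7]=[CH2:6]`.

The step drawn here, read from left to right, is a [2+2] cycloreversion of a cyclobutanone to a ketene and an alkene.

What stands on the left? The cyclobutanone `CC(C)(C)[C@H:9]1[CH2:2][CH2:6][C:7]1=O` has a four-membered ring. Going round it, the atoms are C9, C2, C6 and C7, and C7 closes back onto C9.

What sits at these atoms? C9 bears a tert-butyl group and one hydrogen, and the drawing marks it as a stereocentre. C2 and C6 are methylene carbons. C7 is the carbonyl carbon, with its doubly bonded oxygen.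

What stands on the right? There are two separate molecules: the alkene `[CH2:2]=[CH:9]C(C)(C)C` holds C9 and C2, and the ketene `[CH2:6]=[C:7]=O` holds C6 and C7.

What is new on the product side? C2-C9 rises to a double bond in the alkene, and C6-C7 rises to a double bond in the ketene.

Electronic energies in the gas phase are used throughout; reaction energies are differences between the separate, relaxed molecules of the two sides; the two levels differ in how the energy is computed, not in the structures: the geometries are those of B3LYP-D3(BJ)/def2-SVP. This step's reaction energy reads 28.9 kcal/mol at B3LYP-D3(BJ)/def2-SVP and 21.4 kcal/mol at B3LYP-D3(BJ)/def2-TZVP: the reaction energy shifts by -7.5 kcal/mol. For this class (53 counted steps), the median shift is -6.6 kcal/mol and eight of ten fall between -7.3 kcal/mol and -6.1 kcal/mol; among those counted, this step lies under that span. On a further step of the class, take 6.6 kcal/mol off its reaction energy at B3LYP-D3(BJ)/def2-SVP to estimate the one at B3LYP-D3(BJ)/def2-TZVP, with a margin of 0.7 kcal/mol, as far as that span reaches from the median; what the margin covers is the shift's spread among the counted steps, not the error of either level. On this step: 28.9 kcal/mol less 6.6 kcal/mol gives 22.3 kcal/mol; at B3LYP-D3(BJ)/def2-TZVP the calculation gives 21.4 kcal/mol, a gap of 0.9 kcal/mol, outside the margin.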